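`c1cc[c:8]([O:2]/[CH:9]=[N:7]/C2CC2)cc1`

Start with what sits at the reacting atoms. C8 is a carbon of an unsubstituted phenyl ring, and it carries O2. O2 links that ring to C9, a carbon bearing one hydrogen, and C9 is double-bonded to N7. N7's other substituent is a cyclopropyl group, a three-membered carbon ring attached through one of its carbons. The step as drawn is `c1cc[c:8]([O:2]/[CH:9]=[N:7]/C2CC2)cc1>>c1cc[c:8]([N:7](C2CC2)[CH:9]=[O:2])cc1`. As drawn, from left to right, this step is a Chapman rearrangement. Reactant: an aryl formimidate, with O2 and N7 both on C9. Product: a formamide and an isomer of the reactant, with N7 bonded to C8, C9 and the cyclopropyl group, and O2 now a carbonyl oxygen on C9. Neither structure has a formal charge. Note for later: O2 and N7 are the two ends of a three-atom chain with C9 in the middle, and C8 is bonded to one end in the reactant and to the other in the product. C8-N7 forms and C8-O2 breaks. O2-C9 rises to a double bond, and C9-N7 drops to a single bond. Nothing was optimised in a solvent model: the gas-phase geometries are kept, and the energy in such a model is computed on them as they are; each barrier stands above the reactant at its lowest located minimum; every barrier here is an electronic energy at B3LYP-D3(BJ)/def2-SVP. This step's barrier is 46.5 kcal/mol in the gas phase and 45.1 kcal/mol in a conductor-like polarizable continuum model of toluene, and the shift is -1.4 kcal/mol. With 151 steps of this class counted, the median shift of the barrier is -1.1 kcal/mol; eight of ten lie between -1.9 kcal/mol and -0.6 kcal/mol; this step, itself counted, lies within that span. When a further step of the class is taken up, to get the barrier in the conductor-like model of toluene, take 1.1 kcal/mol off the one in the gas phase, the margin being 0.8 kcal/mol, the farthest that the span runs from its median; the margin takes up the spread of the shift: how near a continuum model comes to a real solvent is another matter; with 0.8 kcal/mol of margin on 1.1 kcal/mol, eight cases of ten share the sign of the shift, while its size runs from -1.9 kcal/mol to -0.6 kcal/mol. Taking this step as the case, 46.5 kcal/mol less 1.1 kcal/mol is 45.4 kcal/mol; computed in the conductor-like model of toluene, the barrier is 45.1 kcal/mol, so that 0.3 kcal/mol lies between the two, inside the margin; the barrier in the gas phase, left as it is, lies 1.4 kcal/mol from the value computed in the conductor-like model of toluene.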